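To get from left to right in `[H]/N=[CH:8]\[C:5](=C)[CH:9](N)[OH:1]>>C=[C:5]=[CH:9]N.[H]/N=[CH:8]\[OH:1]`, you have to make C8-O1 and break C5-C8 and C9-O1. What changes in this step is this: a carbon-oxygen bond forms, a carbon-carbon bond breaks, a carbon-oxygen bond breaks and a carbon-carbon single bond becomes a double bond; the class of this step holds steps that start from one molecule, taken from two public data sets and computed anew, that share one pattern of such changes with it. Of a structure only the changing bonds, and which of them have an atom in common, decide on membership; 10 non-hydrogen atoms is the largest member's size. What are you looking at on the left? One open-chain molecule, `[H]/N=[CH:8]\[C:5](=C)[CH:9](N)[OH:1]`, built on a chain of three carbons: C8, C5 and C9. What sits on C8? One hydrogen, and a double bond to a nitrogen that carries a hydrogen of its own. The middle atom, C5, bears a methylene end through a carbon-carbon double bond and has no hydrogen. And C9? Besides C5 it holds a hydrogen, an amino group and the oxygen O1, which bears one hydrogen. Where do the reacting atoms meet? At the saddle point C8, C5, C9 and O1 form a ring of four atoms. What do you have on the right? Two separate molecules. In `C=[C:5]=[CH:9]N`, C9-C5 rises to a double bond, so C5 now bears two double bonds, one to the methylene carbon and one to C9. In `[H]/N=[CH:8]\[OH:1]`, the new C8-O1 bond puts a hydroxyl group on C8, next to its double bond to nitrogen. Gas phase, electronic energies, barriers from the minimum at the reactant end of the path; the geometries come from B3LYP-D3(BJ)/def2-SVP. This step's barrier reads 61.1 kcal/mol at B3LYP/def2-SVP and 61.3 kcal/mol at B3LYP-D3(BJ)/def2-SVP, a move by +0.2 kcal/mol. Eight of ten of the 343 steps of its class computed alike show a move between -0.8 kcal/mol and +0.4 kcal/mol, with a median of -0.1 kcal/mol: this step lies inside that span. The class's median move is small, -0.1 kcal/mol, so it is the allowance that counts; the barrier at B3LYP-D3(BJ)/def2-SVP of a next step computed alike is estimated by its barrier at B3LYP/def2-SVP with the class's median added, give or take 0.7 kcal/mol: the sum lay that near in eight of ten or more of the steps counted. If nothing is added, this step's barrier at B3LYP/def2-SVP is 0.2 kcal/mol off the one at B3LYP-D3(BJ)/def2-SVP; with the median added the sum reads 61.0 kcal/mol and misses by 0.3 kcal/mol: within the allowance; for this one step adding the median widens the miss. This step is one of the 343 steps counted.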